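`COc1cccc([C:5]#[N+:6][N-:4]/[CH:9]=[CH:1]/C)c1`

Take a look at this molecule with me, and begin with nothing but the drawing. C5 carries a benzene ring, and that ring has a methoxy group in the meta position. C1 carries a methyl group and one hydrogen. Its neighbour C9 carries one hydrogen and is bound to N4. The drawing puts a formal plus charge on N6 and a formal minus charge on N4.

Here is the step as drawn: `COc1cccc([C:5]#[N+:6][N-:4]/[CH:9]=[CH:1]/C)c1>>COc1cccc([C:5]2=[N:6][N:4]=[CH:9][C@@H:1]2C)c1`

The step drawn here, read from left to right, is a 1,5-electrocyclisation of an N-vinyl nitrile imine.

Now compare the two sides, and keep your finger on the labels. Follow the chain from C5 through N6, N4 and C9 to C1. The new bond is C5-C1, and it joins the two ends of that chain, so a ring closes. The product as drawn holds a five-membered ring with two neighbouring nitrogens, and it has no formal charges. C9-C1 is a double bond in the reactant and drops to a single bond in the product. N4-C9 is a single bond in the reactant and rises to a double bond. C5-N6 is drawn triple on the left and double on the right. The benzene ring, the methoxy group and the methyl group are drawn alike on both sides. In the product, C1 bears four different groups.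

You need two conventions for the walk along the path. What follows is electronic energy at B3LYP-D3(BJ)/def2-SVP in the gas phase, with each barrier counted from the minimum at the reactant end of the path, wherever nothing else is named. The bond orders are of Wiberg's kind, in the IAO basis and the charges are IAO charges.

Let us set off from the reactant end. The path has a single stage. Where does the transition state lie? The transition state comes at 33% of the stretch of the path in which the bonds change. And how far has the bond change come there? Judged by how far the bond change has come at the transition state, 27% (under 40% early, over 60% late), the transition state is early; the per cent of the stretch says where it lies on the way, which is another measure.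

How high is the climb to that point? The calculation puts it at a 17.3 kcal/mol barrier in electronic energy above the minimum at the reactant end of the path at B3LYP-D3(BJ)/def2-SVP in the gas phase. Right beside it stands a 13.1 kcal/mol barrier in electronic energy above the minimum at the reactant end of the path at ωB97M-V/def2-TZVP//B3LYP-D3(BJ)/def2-SVP in the gas phase.

Now turn to the ring closure itself. Where does C5-C1 reach the middle of its change? C5-C1 reaches half of its change at 49% of the stretch of the path in which the bonds change. Stay with the atoms C5 and C1. At 49% of the stretch of the path in which the bonds change, the electronic energy at B3LYP-D3(BJ)/def2-SVP in the gas phase is 14.9 kcal/mol above the minimum at the reactant end of the path, with C5-C1 at 2.21 Å (bond order 0.52).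

Keep your eyes on the same pair of atoms, C5 and C1. At 98% of that stretch the energy is -12.6 kcal/mol, with C5-C1 at 1.66 Å (bond order 0.94).

From the point at 98% of that stretch the energy has 23.8 kcal/mol yet to fall to the minimum at the product end of the path. Across the step, the calculation has a -36.4 kcal/mol reaction energy in electronic energy between the minima at the two ends of the path at B3LYP-D3(BJ)/def2-SVP in the gas phase. This step's reaction energy is better taken from ωB97M-V/def2-TZVP, which on the same geometries gives -49.1 kcal/mol.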